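The case is the step `C1[C@@H](CCN1c1ccc(cc1C)NC(c1c(noc1C)C)=O)[N:1]1[CH2:6]CC[C@H]1C.[O:8][N:3]1C(=O)c2ccccc2C1=O>>[CH:6]1CC[C@@H](C)[N:1]1[C@H]1CN(CC1)c1c(C)cc(cc1)NC(c1c(C)onc1C)=O.C1(c2ccccc2C([N:3]1[OH:8])=O)=O`.

The forecaster thought first of the radical at C6, which should gain from overlap of the nitrogen lone pair with the half-filled orbital. The forecaster pictured the ring holding that lone pair reasonably well aligned with the breaking bond. It reasoned that the C6-H6 bond would be much weaker than an ordinary alkane one. The forecaster judged the new H6-O8 bond to be rather weak too. It reasoned that the oxyl radical would be stabilised and that the two carbonyl groups would only partly offset this. A step close to thermoneutral was therefore expected. Polar effects should help considerably, with the amine donating charge towards the oxyl in the transition state. That transition state should carry some aminium and oxyanion character. The forecaster concluded that this donation would lower the free energy barrier compared with a benzylic or alkyl donor. For a nearly thermoneutral transfer, the transition state should be roughly central. The forecaster assumed that a carbon-hydrogen bond was inherently longer than an oxygen-hydrogen one, and it expected H6-O8 to be somewhat the shorter of the two distances at that point. The forecaster saw the structures, the changing bonds, the method and what was asked, but no number.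

The structures themselves are plain to read. The substrate carries a five-membered nitrogen ring bearing a methyl group. C6 is bonded to N1 and bears H6, while O8 is bonded to N3 in the phthalimide oxyl. In the products the C6-H6 bond is lost, H6-O8 is a new bond, and C6 is the radical carbon.

This is a hydrogen atom transfer to the phthalimide N-oxyl radical.

Throughout, barriers are counted from the complex of the two partners, in gas-phase free energy (low modes treated after Grimme, 1 atm and 298 K).

The structures and energies were taken from OrbMol v2 (a neural network potential). The potential mimics ωB97M-V/def2-TZVPD. Every electronic energy includes a correction from a small network taught on like steps at the potential's target DFT level.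

The height of the step is the natural question to take up next. The calculation gives an activation barrier of 17.4 kcal/mol, and the blind guess of 9.0 kcal/mol for the barrier proved 8.4 kcal/mol too low. The energy balance of the step is a reaction energy that comes to 9.3 kcal/mol between the two end minima, where the products remain together as one complex. At this level and between these minima, the step is more uphill than the nearly thermoneutral one that the forecaster expected. The barrier is counted from a single conformer and arrangement of the partners, and a lower one is not ruled out.

The geometry can now be taken bond by bond. The ring bond beside the radical carbon shows an N1-C6 separation of 1.46 Å at the reactant end of the path, an N1-C6 distance of 1.41 Å in the transition structure and an N1-C6 distance of 1.38 Å at the product end. In the imide, the bond between nitrogen and oxygen shows an N3-O8 separation of 1.25 Å at the path's reactant end, an N3-O8 distance of 1.32 Å at the saddle and an N3-O8 distance of 1.36 Å at the path's end.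

The carbon-hydrogen bond under attack comes next, with C6-H6 of length 1.10 Å at the path's start. The same bond shows C6-H6 of length 1.23 Å in the transition state, and the guess of 1.30 Å for C6-H6 came out 0.07 Å too long.

That leaves the bond to oxygen, with H6-O8 measuring 1.00 Å in the path's last minimum. The computed saddle point has H6-O8 measuring 1.39 Å at the saddle, and the guess of 1.22 Å for H6-O8 was 0.17 Å too short. Thermal terms stem from the uncorrected potential.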